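`CO[B:4](OC)[CH2:6][C:3]#[C:5]CC#N.C[CH:7]=[O:9]>>CO[B:4](OC)[O:9][C@@H:7](C)[C:5](CC#N)=[C:3]=[CH2:6]`

`CO[B:4](OC)[CH2:6][C:3]#[C:5]C#N.C[CH:7]=[O:9]>>CO[B:4](OC)[O:9][C@@H:7](C)[C:5](C#N)=[C:3]=[CH2:6]`

The pair shown is made of two reactions of a single class: each time, from left to right as drawn, a propargylboration of an aldehyde, in which the far end of the triple bond takes the carbonyl carbon over a ring of six.

The cyanomethyl member and the cyano member start from the same aldehyde, and in each the aldehyde meets a boron compound of the same layout: boron atom B4 carries two methoxy groups and the methylene carbon C6, C6 is joined to C3, and C3 is tied to C5 by a triple bond. Two molecules stand on the left-hand side of each reaction. One molecule stands on the right-hand side, an allene in which C3 has a double bond to C5 and another to C6.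

The right-hand side has two bonds that the left-hand side lacks: C5-C7 and B4-O9. C6-B4 is gone. C3-C6 rises to a double bond, C5-C3 goes from triple to double, and O9-C7 drops to a single bond.

The one group that changes is the group on C5: a cyano group in the cyano member, a cyanomethyl group in the cyanomethyl member. On both sides of both reactions it sits directly on C5, an atom whose bonds change. In the cyano member the cyano carbon is bonded to C5. In the cyanomethyl member a methylene carbon stands between C5 and the cyano group.

Neither the level nor the medium changes: each number is a reaction energy at B3LYP-D3(BJ)/def2-SVP in the gas phase; two reaction energies within 1.0 kcal/mol of each other are too close to call; otherwise the more negative one is named as the lower; either member's reaction energy is a difference between the separate, relaxed molecules of the two sides: right-hand side less left-hand side; structures are not part of the comparison: reactants and products are those of B3LYP-D3(BJ)/def2-SVP, and so are the harmonic frequencies; free energy is meant at 298.15 K, with each molecule as an ideal gas at 1 atm; both reactions join two molecules into one; the entropy lost with the free motion of two molecules enters only the free energy, with a plus sign.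

Taken in electronic energy, the reaction energy is -48.2 kcal/mol in the cyanomethyl member's case and -42.5 kcal/mol in the cyano member's, so that the cyanomethyl member lies 5.7 kcal/mol lower.

The reaction energies in free energy are -31.6 kcal/mol (the cyanomethyl member) and -27.2 kcal/mol (the cyano member); the cyanomethyl member's reaction energy is the lower of the two, by 4.4 kcal/mol.

On paper, the cyano member's reaction forwards and the cyanomethyl member's backwards add up to an exchange, whose energy is the cyano member's reaction energy less the cyanomethyl member's.

The step from electronic energy to free energy changes the reaction energy of the cyanomethyl member by +16.6 kcal/mol and that of the cyano member by +15.3 kcal/mol; the difference between the two changes by 1.3 kcal/mol, from +5.7 kcal/mol to +4.4 kcal/mol.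

The count for this class covers 37 pairs built from 41 reactions: a reaction energy shifts by 16.4 kcal/mol in the median, a difference by 1.0 kcal/mol (sizes only); eight in ten differences change by 1.3 kcal/mol at most; ranking is possible in electronic energy for 26 pairs: in free energy the ranking comes out the same in 23, opposite in none, too close to call in 3; this pair is one of the pairs counted for the class.

If a further pair from the class is to be judged, take the difference in free energy to be its value in electronic energy: within 1.3 kcal/mol of that value eight times out of ten; in 23 of the 26 ranked pairs the lower member stays the same; one reaction energy alone shifts by 16.4 kcal/mol in the median, at least double the 1.0 kcal/mol of a difference; the counts compare one setting with the other and give no verdict on the harmonic treatment.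

This pair's own difference changes by 1.3 kcal/mol between the two settings, within the rule's 1.3 kcal/mol; the ranking is the same both times: the cyanomethyl member lies lower in electronic energy and in free energy.

How often such an estimate holds was counted on some computed cases of the class; for further cases it may hold less often.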